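The reactant `O=[c:4]1[nH][cH:5][cH:6][o:9]1` is a five-membered ring. C4 carries an exocyclic carbonyl oxygen and is bonded within the ring to the nitrogen, which bears a hydrogen, and to the ring oxygen O9. C5 sits next to the nitrogen, C6 next to O9, and each of the two carbons holds one hydrogen. In the product `O=[C:4]1N[C@H:5]1[CH:6]=[O:9]` the atoms C4, C5 and the nitrogen make up a three-membered ring, and C6 with O9 hangs from C5 as a formyl group. Two bonds are redrawn outright. C4-C5 forms. C4-O9 breaks. With them C6-O9 rises to a double bond, and C5-C6 drops to a single bond. The reacting atoms C4, C5, C6 and O9 form a ring of four atoms at the transition state.

What would one expect from these drawings alone? The forecaster reasoned that O9 anchors C4 in the ring, so that C4 could swing toward C5 only as the bond to O9 lengthens. It reasoned further that the nitrogen lone pair should steady the acylium-like character emerging at C4 and that the cleavage should therefore be the electronically easier event. The new carbon-carbon bond was expected to close only in the final approach to the product. The forecaster pictured a stretched, partly opened region between the two events and expected the path to run in two stages through a single transition state. The forecaster judged the product to be an uncomfortable molecule beside a delocalized and comfortable reactant, so that the step should cost a great deal of energy. From this it expected a transition state lying late on the path and a very high barrier.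

Two conventions are needed for following the path: what follows is electronic energy at B3LYP-D3(BJ)/def2-SVP in the gas phase wherever nothing else is named, with each barrier counted from the minimum at the reactant end of the path, and the charges are IAO charges and the bond orders are of Wiberg's kind, in the IAO basis.

The place to look at the reactant end is the pair of distances from C4, one to O9 and one across the ring to C5: at 1% of the stretch of the path in which the bonds change the electronic energy at B3LYP-D3(BJ)/def2-SVP in the gas phase is 22.2 kcal/mol above the minimum at the reactant end of the path, with C4-C5 at 2.24 Å (bond order 0.01), C4-O9 at 1.50 Å (0.88). The next matter is where the top of the path lies, and the calculation gives that the transition state comes at 56% of the stretch of the path in which the bonds change. On the placement, the blind forecast that the transition state would be late does not hold: judged by how far the bond changes have come, the transition state is central.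

Beyond the top the same two distances from C4 are worth reading again, now with attention to the closing three-membered ring: at 74% of the stretch of the path in which the bonds change the electronic energy at B3LYP-D3(BJ)/def2-SVP in the gas phase is 59.9 kcal/mol above the minimum at the reactant end of the path, with C4-C5 at 1.97 Å (bond order 0.36), C4-O9 at 2.58 Å (0.07). On the sequence of the two events, the blind forecast that C4-O9 would change before C4-C5 along the path holds: along the path C4-C5 lags behind C4-O9. As to whether an opened region separates them into distinct phases, the forecast that the path would run in two stages does not hold: the path has a single stage.

There remains the height of the climb. For the path itself the calculation gives a 61.9 kcal/mol barrier in electronic energy above the minimum at the reactant end of the path at B3LYP-D3(BJ)/def2-SVP in the gas phase. A single-point evaluation on the same geometries gives a 63.0 kcal/mol barrier in electronic energy above the minimum at the reactant end of the path at ωB97M-V/def2-TZVP//B3LYP-D3(BJ)/def2-SVP in the gas phase. On the height, the blind forecast of 65.0 kcal/mol for the barrier in electronic energy above the minimum at the reactant end of the path at B3LYP-D3(BJ)/def2-SVP in the gas phase came out 3.1 kcal/mol too high.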